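`O=[C:3]=[CH:5]F.COC(=O)[CH:4]=[O:9]`

When the group on the aldehyde carbon of a ketene-aldehyde ring closure is changed, what changes with it at the transition state: the barrier, the reaction energy, or the lengths of the two new bonds? All four members of the series start from the same ketene, `O=[C:3]=[CH:5]F`, which carries one fluorine on its terminal carbon C5, while its central carbon C3 bears the carbonyl oxygen. The partner is in each case an aldehyde, with C4 as its carbonyl carbon and O9 as its carbonyl oxygen. Written for the methoxycarbonyl member, the reaction is `O=[C:3]=[CH:5]F.COC(=O)[CH:4]=[O:9]>>COC(=O)[C@@H:4]1[C@@H:5](F)[C:3](=O)[O:9]1`. Two bonds form: C5-C4 forms between the ketene carbon that bears fluorine and the aldehyde carbon, and C3-O9 forms between the central ketene carbon and the aldehyde oxygen. In the same step, C5-C3 drops to a single bond and C4-O9 drops to a single bond. The product of every member is a four-membered ring of three carbons and one oxygen, with a carbonyl group on one ring carbon, fluorine on the next and the varied group on the ring carbon beyond that.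

What varies stands directly on C4, the atom that takes up the new bond from C5. The four aldehydes are `COC(=O)[CH:4]=[O:9]` with the methoxycarbonyl group, `[O:9]=[CH:4]C(F)(F)F` with the trifluoromethyl group, `C[CH:4]=[O:9]` with the methyl group and `CC(C)(C)[CH:4]=[O:9]` with the tert-butyl group. As drawn, they fall into two pairs. In the methoxycarbonyl and trifluoromethyl members, the atom attached to C4 is a carbon that bears oxygen or fluorine: two oxygens in the methoxycarbonyl group, three fluorines in the trifluoromethyl group. In the methyl and tert-butyl members, that carbon bears hydrogen or carbon alone: three hydrogens in the methyl group, three methyl groups in the tert-butyl group.

Does that split show up in the barrier? How high is the climb to the transition state for each aldehyde? Unless something else is named, an energy here is an electronic energy at ωB97M-V/def2-TZVP on geometries from B3LYP-D3(BJ)/def2-SVP in the gas phase, and a barrier is counted from the separated molecules. In rising order of the barrier in electronic energy above the separated molecules at ωB97M-V/def2-TZVP//B3LYP-D3(BJ)/def2-SVP in the gas phase: the methoxycarbonyl member, 10.9 kcal/mol, and the tert-butyl member, 11.0 kcal/mol, and the trifluoromethyl member, 11.1 kcal/mol, and the methyl member, 11.7 kcal/mol, about the same. Across the four aldehydes, the calculation finds a range of 0.8 kcal/mol between the lowest and the highest value of the barrier in electronic energy above the separated molecules at ωB97M-V/def2-TZVP//B3LYP-D3(BJ)/def2-SVP in the gas phase in the series.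

The next quantity belongs to the finished ring: what reaction energy does each aldehyde give? In rising order of the reaction energy in electronic energy between the separate, relaxed molecules of the two sides at ωB97M-V/def2-TZVP//B3LYP-D3(BJ)/def2-SVP in the gas phase: the trifluoromethyl member, -49.3 kcal/mol; the methoxycarbonyl member, -47.5 kcal/mol; the tert-butyl member, -45.4 kcal/mol, and the methyl member, -45.0 kcal/mol, about the same.

From energies the question moves to the geometry of the transition state. How long is the carbon-carbon bond that is forming between the ketene and C4? In rising order of the length of C5-C4 at the transition state: the trifluoromethyl member, 2.25 Å; the methoxycarbonyl member, 2.37 Å; the tert-butyl member, 2.46 Å, and the methyl member, 2.48 Å, about the same. And the carbon-oxygen bond from O9 to the central ketene carbon? In rising order of the length of C3-O9 at the transition state: the methyl member, 1.75 Å, and the tert-butyl member, 1.75 Å, about the same; the methoxycarbonyl member, 1.91 Å; the trifluoromethyl member, 2.02 Å.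

The same two bonds can also be followed through their bond orders. The bond orders are of Wiberg's kind, in the IAO basis, at B3LYP-D3(BJ)/def2-SVP. On this measure, where does the transition state stand along the step? The transition state is early in all four members. How far has C5-C4 come in each pair? Within the pair whose group on C4 bears oxygen or fluorine, C5-C4 has made 25% of its change in bond order at the transition state of the methoxycarbonyl member, and C5-C4 has made 29% of its change in bond order at the transition state of the trifluoromethyl member. Within the pair whose group bears hydrogen or carbon alone, C5-C4 has made 23% of its change in bond order at the transition state of the methyl member, and C5-C4 has made 23% of its change in bond order at the transition state of the tert-butyl member. And how far has C3-O9 come across all four aldehydes? In rising order of the share of its change in bond order that C3-O9 has made at the transition state: the trifluoromethyl member, 25%; the methoxycarbonyl member, 31%; the methyl member, 40%, and the tert-butyl member, 40%, about the same.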